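What has to be known before anything else is what is drawn: `Cc1[nH]nc(C(F)(F)F)c1S(=O)(=O)N1CCC(Oc2c[n:4]ccn2)CC1.CNC(=O)[CH2:6][Cl:8]>>CNC(=O)[CH2:6][n+:4]1ccnc(OC2CCN(S(=O)(=O)c3c(C(F)(F)F)n[nH]c3C)CC2)c1.[Cl-:8]`. At first sight the forecaster reasoned that two neutral partners would become a cation and a chloride anion. The forecaster thought that nothing around them would ease that separation of charge.

Which bonds are at stake? N4-C6 forms and C6-Cl8 breaks. The ring that holds N4 carries a second nitrogen, and C6 lies between the chlorine and the amide carbonyl.

What can be said of each partner from the drawing alone? The forecaster judged N4 a poor nucleophile because the second ring nitrogen would pull electron density away. It reasoned that the adjacent carbonyl would make C6 a better electrophile than a plain alkyl chloride. It thought that the amide hydrogen could turn toward the departing chloride and ease the charge separation. The forecaster reasoned from these opposing points to one figure for the barrier.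

And the two changing bonds? It reasoned that C6-Cl8 would have to stretch well past its normal length before the new bond paid back enough. It expected N4-C6 to remain clearly longer than its final length.

The step drawn here, read from left to right, is a displacement of halide from an alkyl halide by the ring nitrogen of a pyridine-type heteroarene.

What sort of calculation can answer these questions? What follows is electronic energy from OrbMol v2 in the gas phase, with each barrier counted from the complex of the two partners, wherever nothing else is named. The neural network potential OrbMol v2 was trained to reproduce ωB97M-V/def2-TZVPD; only one starting conformer was followed.

How high, then, is the barrier? The calculation gives a 32.3 kcal/mol barrier. The blind forecast of 29.0 kcal/mol for the barrier came out 3.3 kcal/mol too low.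

What shape does the saddle point have? The three reacting atoms make an angle N4-C6-Cl8 of 174° at the transition state.

Now the bond that breaks. Two lengths frame it, C6-Cl8 measuring 1.80 Å at the reactant end of the path and C6-Cl8 measuring 2.35 Å at the transition state. The forecast of 2.35 Å for C6-Cl8 came out exactly right, which counts as a hit.

Can a length be trusted alone, or is a second measure needed? For that second measure, by bond order is meant the Wiberg bond order from GFN2-xTB, by charge the GFN2-xTB charge, on the potential's geometries. The calculation sets C6-Cl8 with a bond order of 0.47 at the transition state beside N4-C6 with a bond order of 0.39.

Last comes the bond that forms. For that bond the structures show N4-C6 measuring 1.47 Å at the product end of the path, beside N4-C6 measuring 1.94 Å at the transition state. The forecast of 1.93 Å for N4-C6 came out 0.01 Å too short, which counts as a hit.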